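`C/[CH:5]=[CH:9]\[CH:7]=[CH2:3].C/[N:8]=[CH:4]/C1CC1`

One position changes in this set: the group on C4, the carbon of the carbon-nitrogen double bond in the imine. Seven groups are tried there: cyclopropyl, 3-furyl, acetoxymethyl, propyl, 1,3-dioxolan-2-yl, 3-pyridyl and ethyl. The methyl on N8 and the diene, `C=C/C=C\C`, stay put in every case. Take the cyclopropyl case as the drawn example, with the imine `C/N=C/C1CC1`: `C/[CH:5]=[CH:9]\[CH:7]=[CH2:3].C/[N:8]=[CH:4]/C1CC1>>C[C@H:5]1[CH:9]=[CH:7][CH2:3][C@H:4](C2CC2)[N:8]1C`.

Read the drawing from the diene's side. C3 is the unsubstituted methylene end of the diene, and C5 is the end that carries the methyl. On the other molecule, C4 bears the varied group and N8 bears its methyl. Two bonds form, C3-C4 and C5-N8, and nothing comes off either molecule. At the transition state the reacting atoms form a ring of six atoms in every member. C4-N8 drops to a single bond, C7-C9 rises to a double bond, and C3-C7 and C9-C5 each drop to a single bond. The product, `C[C@H:5]1[CH:9]=[CH:7][CH2:3][C@H:4](C2CC2)[N:8]1C`, has one carbon-carbon double bond in the new ring, between C7 and C9.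

The varied group hangs directly on C4, one of the atoms taking up a new bond. The seven fall into three lots by what is drawn there. Ethyl, propyl and acetoxymethyl are open chains, each joined through a methylene carbon, and in acetoxymethyl that carbon also bears the oxygen of an ester. Cyclopropyl and 1,3-dioxolan-2-yl are saturated rings joined through a ring carbon, and in 1,3-dioxolan-2-yl that carbon bears two oxygens. The groups 3-furyl and 3-pyridyl are unsaturated rings, joined through a ring carbon that is two bonds from the ring oxygen or the ring nitrogen.

For someone choosing among these partners, the first question is plain: how high is the climb for each group? And which other quantity moves with that climb: the reaction energy, the progress of C3-C4, the progress of C5-N8, or the evenness of the two?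

As for the energies, the level is ωB97M-V/def2-TZVP//B3LYP-D3(BJ)/def2-SVP in the gas phase, the energies are given in electronic energy and a barrier is counted from the separated molecules, unless something else is named. Begin with two rings of different kinds: the barrier in electronic energy above the separated molecules at ωB97M-V/def2-TZVP//B3LYP-D3(BJ)/def2-SVP in the gas phase for the 3-furyl member, 33.6 kcal/mol, is lower than that for the cyclopropyl member, 36.2 kcal/mol. Two of the open chains come next, where the barrier in electronic energy above the separated molecules at ωB97M-V/def2-TZVP//B3LYP-D3(BJ)/def2-SVP in the gas phase for the propyl member, 35.1 kcal/mol, is higher than that for the acetoxymethyl member, 32.4 kcal/mol. The remaining two rings pair up: the barrier in electronic energy above the separated molecules at ωB97M-V/def2-TZVP//B3LYP-D3(BJ)/def2-SVP in the gas phase for the 1,3-dioxolan-2-yl member, 33.5 kcal/mol, and that for the 3-pyridyl member, 33.3 kcal/mol, are about the same. That leaves the ethyl group, with a 35.6 kcal/mol barrier in electronic energy above the separated molecules at ωB97M-V/def2-TZVP//B3LYP-D3(BJ)/def2-SVP in the gas phase for the ethyl member. The seven members span a range of 3.8 kcal/mol between the lowest and the highest value of the barrier in electronic energy above the separated molecules at ωB97M-V/def2-TZVP//B3LYP-D3(BJ)/def2-SVP in the gas phase in the series.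

Does closing the ring give back a different amount for each group? For the two plain chains, the calculation arrives at a reaction energy for the ethyl member of -32.2 kcal/mol in electronic energy between the separate, relaxed molecules of the two sides at ωB97M-V/def2-TZVP//B3LYP-D3(BJ)/def2-SVP in the gas phase, next to a reaction energy for the propyl member of -32.9 kcal/mol in electronic energy between the separate, relaxed molecules of the two sides at ωB97M-V/def2-TZVP//B3LYP-D3(BJ)/def2-SVP in the gas phase. With the ester oxygen in the chain there is a reaction energy for the acetoxymethyl member of -34.8 kcal/mol in electronic energy between the separate, relaxed molecules of the two sides at ωB97M-V/def2-TZVP//B3LYP-D3(BJ)/def2-SVP in the gas phase, and with the two oxygens of the saturated ring there is a reaction energy for the 1,3-dioxolan-2-yl member of -35.5 kcal/mol in electronic energy between the separate, relaxed molecules of the two sides at ωB97M-V/def2-TZVP//B3LYP-D3(BJ)/def2-SVP in the gas phase. The three-membered ring brings a reaction energy for the cyclopropyl member of -31.8 kcal/mol in electronic energy between the separate, relaxed molecules of the two sides at ωB97M-V/def2-TZVP//B3LYP-D3(BJ)/def2-SVP in the gas phase. The two unsaturated rings bring a reaction energy for the 3-furyl member of -31.1 kcal/mol in electronic energy between the separate, relaxed molecules of the two sides at ωB97M-V/def2-TZVP//B3LYP-D3(BJ)/def2-SVP in the gas phase and a reaction energy for the 3-pyridyl member of -30.4 kcal/mol in electronic energy between the separate, relaxed molecules of the two sides at ωB97M-V/def2-TZVP//B3LYP-D3(BJ)/def2-SVP in the gas phase. Does the reaction energy go along with the barrier here?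

Among the seven members, in eight of the thirteen pairs that differ in both, the lower barrier in electronic energy above the separated molecules at ωB97M-V/def2-TZVP//B3LYP-D3(BJ)/def2-SVP in the gas phase goes with the lower reaction energy between the separate, relaxed molecules of the two sides, in the other five with the higher: the two do not go one way together; in two further pairs the barrier differs though the reaction energy does not.

Next come the two new bonds. Bond orders are Wiberg bond orders in the IAO basis, at B3LYP-D3(BJ)/def2-SVP. How far has C3-C4 come at the transition state in each member? In rising order of the share of its change in bond order that C3-C4 has made at the transition state: the 3-furyl member, 17%; the 3-pyridyl member, 34%, and the cyclopropyl member, 37%, and the acetoxymethyl member, 39%, and the ethyl member, 39%, and the propyl member, 39%, about the same; the 1,3-dioxolan-2-yl member, 46%. Does that share go along with the barrier?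

Among the seven members, in four of the eight pairs that differ in both, the lower barrier in electronic energy above the separated molecules at ωB97M-V/def2-TZVP//B3LYP-D3(BJ)/def2-SVP in the gas phase goes with the smaller share of its change in bond order that C3-C4 has made at the transition state, in the other four with the larger: the two do not go one way together; in seven further pairs the barrier differs though that share does not.

Now for C5-N8. For the open chains, C5-N8 has made 38% of its change in bond order at the transition state of the acetoxymethyl member, C5-N8 has made 40% of its change in bond order at the transition state of the ethyl member, and C5-N8 has made 40% of its change in bond order at the transition state of the propyl member. For the saturated rings, C5-N8 has made 43% of its change in bond order at the transition state of the cyclopropyl member, and C5-N8 has made 33% of its change in bond order at the transition state of the 1,3-dioxolan-2-yl member. For the unsaturated rings, C5-N8 has made 58% of its change in bond order at the transition state of the 3-furyl member, and C5-N8 has made 49% of its change in bond order at the transition state of the 3-pyridyl member. Does the share of C5-N8 go along with the barrier?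

Among the seven members, in six of the ten pairs that differ in both, the lower barrier in electronic energy above the separated molecules at ωB97M-V/def2-TZVP//B3LYP-D3(BJ)/def2-SVP in the gas phase goes with the larger share of its change in bond order that C5-N8 has made at the transition state, in the other four with the smaller: the two do not go one way together; in five further pairs the barrier differs though that share does not.

Next comes how evenly the two new bonds change within each member. In rising order of the synchronicity at the transition state: the 3-furyl member, 0.45; the 3-pyridyl member, 0.81, and the 1,3-dioxolan-2-yl member, 0.85, about the same; the cyclopropyl member, 0.93; the acetoxymethyl member, 0.99, and the ethyl member, 0.99, and the propyl member, 0.99, about the same. Single members have their own details. At the transition state of the 3-furyl member, C5-N8 is further along than C3-C4. Among the open chains, C3-C4 and C5-N8 are about equally far along at the transition state of the acetoxymethyl member, C5-N8 and C3-C4 are about equally far along at the transition state of the ethyl member, and C5-N8 and C3-C4 are about equally far along at the transition state of the propyl member.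

Where does each transition state stand on the way from the two molecules to the product? The transition state of the cyclopropyl member is central, and the transition state of the 3-pyridyl member is central. The transition state of the acetoxymethyl member is early, the transition state of the ethyl member is early, and the transition state of the propyl member is early. The transition state of the 1,3-dioxolan-2-yl member is early, and the transition state of the 3-furyl member is early.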